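Notes to self, for later use: `Clc1cccc(/[CH:8]=[S+:4]/[O-:2])c1.C[C:3]#[C:7]C(F)F>>C[C:3]1=[C:7](C(F)F)[O:2][S:4][C@@H:8]1c1cccc(Cl)c1`.

The forecaster pictured a carbon-sulfur-oxygen unit adding through its two ends across a triple bond. As drawn, from left to right, this step is a 1,3-dipolar cycloaddition of a sulfine (a thiocarbonyl oxide) to an alkyne. Partner A is `[O-:2]/[S+:4]=[CH:8]/c1cccc(Cl)c1`, which bears O2, S4 and C8, and partner B is `C[C:3]#[C:7]C(F)F`, which bears C3 and C7.

Reading the drawing: S4 stands between O2 and C8 in partner A, and it stays bonded to both in the product. C8 carries the chloroaryl ring. C3 carries a methyl group, and C7 carries the difluoromethyl group. The new bonds are C8-C3 and O2-C7, so a five-membered ring closes. C3 and C7 stay bonded to each other, drawn as a double bond in that ring, and C8-S4 drops from a double to a single bond. C8 is a stereocentre in the product as drawn.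

The forecaster reasoned that C8 should hold much of the highest occupied orbital density of partner A. It thought that conjugation with the aryl ring would stabilise C8 as well. From there it expected C8-C3 to run ahead of O2-C7 at the transition state, with the carbon-carbon distance a little shorter than the carbon-oxygen one. The forecaster argued that the difluoromethyl group on C7 would draw C7 toward the oxygen end, but would also stand in the way of the forming O2-C7 bond. It judged that the methyl group on C3 would stay out of the matter.

For the barrier, the forecaster reasoned that a rigid triple bond would resist bending at both ends. It thought that partner A would have to bend at sulfur as well. Both costs should go into the climb above the complex of the two partners. The forecaster reasoned that both new bonds should still be long at the top, with the alkyne only partly bent. It concluded that the transition state would be central.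

Now the calculation. It locates a transition state with a single imaginary frequency of 409i cm-1. The path has a single stage. The optimised structure has C8-C3 measuring 2.26 Å at the transition state. The forecast of 2.22 Å for C8-C3 was 0.04 Å too short, which counts as a hit. On the carbon-oxygen side, the same structure has O2-C7 measuring 2.09 Å. The forecast of 2.30 Å for O2-C7 was 0.21 Å too long. For scale, the product ring comes with C8-C3 measuring 1.52 Å at the product end of the path and O2-C7 measuring 1.36 Å. The motion across the top splits like this: C8-C3 makes up 55% of the stretching of the two forming bonds in the imaginary mode, and O2-C7 makes up 45% of the stretching of the two forming bonds in the imaginary mode.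

On to the energies, where energies are given in enthalpy at ωB97M-V/def2-TZVP//B3LYP-D3(BJ)/def2-SVP in the gas phase, unless something else is named, and a barrier is counted from the complex of the two partners. Start with the frontier orbitals. Partner A has the HOMO of partner A at -6.4 eV at B3LYP-D3(BJ)/def2-SVP and the LUMO of partner A at -2.8 eV at B3LYP-D3(BJ)/def2-SVP. Partner B has the HOMO of partner B at -7.8 eV at B3LYP-D3(BJ)/def2-SVP and the LUMO of partner B at 0.2 eV at B3LYP-D3(BJ)/def2-SVP. Crossing between the two, the gap from the HOMO of partner A to the LUMO of partner B at B3LYP-D3(BJ)/def2-SVP, 6.7 eV, is larger than the gap from the HOMO of partner B to the LUMO of partner A at B3LYP-D3(BJ)/def2-SVP, 5.0 eV. Over the whole path the calculation has a reaction energy of -43.7 kcal/mol in enthalpy between the minima at the two ends of the path at ωB97M-V/def2-TZVP//B3LYP-D3(BJ)/def2-SVP in the gas phase. As for the climb across the functionals tried, the barrier in enthalpy above the complex of the two partners in the gas phase, always with the saddle point and the minima on both sides as optimised at B3LYP-D3(BJ)/def2-SVP, comes to 16.9 kcal/mol at B3LYP-D3(BJ)/def2-SVP, 24.2 kcal/mol at M06-2X/def2-TZVP, 15.4 kcal/mol at PBE0-D3(BJ)/def2-SVP, 26.0 kcal/mol at ωB97X-D/def2-TZVP and 23.6 kcal/mol at ωB97M-V/def2-TZVP. The blind forecast of 21.0 kcal/mol for the barrier in enthalpy above the complex of the two partners at ωB97M-V/def2-TZVP//B3LYP-D3(BJ)/def2-SVP in the gas phase was 2.6 kcal/mol too low.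

Now the electronic side of the top of the path, where the bond orders are of Wiberg's kind, in the IAO basis and the charges are IAO charges, at B3LYP-D3(BJ)/def2-SVP. Partner A's oxygen end shows O2 with a charge of -0.77 e at the reactant end of the path, set beside O2 with a charge of -0.69 e at the transition state. The alkyne carbon facing it shows C7 with a charge of -0.11 e at the reactant end of the path, set beside C7 with a charge of -0.01 e at the transition state. The forming bonds carry a bond order of 0.32 for C8-C3 and a bond order of 0.30 for O2-C7. The bonds already present carry a bond order of 1.29 for C8-S4, a bond order of 2.40 for C3-C7 and a bond order of 1.14 for O2-S4.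

Remaining question: the look of the transition state. C8-C3 has made 32% of its change in bond order, and O2-C7 has made 29% of its change in bond order. On average the two forming bonds stand at 30% of their change in bond order. The blind forecast that the transition state would be central does not hold: the transition state is early.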